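How high is the barrier when this copper hydride adds across its alkene? Here is the step, from start to end: `[CuH:3]<-1(<-[C]2N(c3c(C)cc(cc3C)C)C=CN2c2c(C)cc(cc2C)C)<-[CH:1](=[CH2:2]1)Cn1c2ccccc2c(c1)CCCC(=O)NC1CCCCCC1>>[Cu:3](<-[C]1N(C=CN1c1c(cc(C)cc1C)C)c1c(C)cc(C)cc1C)[CH2:2][CH2:1]Cn1cc(CCCC(=O)NC2CCCCCC2)c2ccccc21`. An arrow in the drawing marks a ligand atom that lends electrons to the metal, and arrows from neighbouring carbons stand together for one side-on hold. The step is an insertion of an alkene into a copper-hydrogen bond that leaves copper on the end carbon. Start with the metal: Cu3 carries H3 and holds the C1-C2 alkene side-on. Now the organic partner: C2 is a terminal methylene, and C1 carries a methylene group joined to the nitrogen of a fused aromatic ring system, whose side chain ends in a cycloheptyl amide. The ligands on Cu3 at the start include a dimesityl imidazolylidene carbene. As drawn, C1-H3 forms, and Cu3-H3 and Cu3-C1 break. In the end form, Cu3 keeps its carbene and is bonded to C2, and the amide chain comes through unchanged. The coordinates and energies stem from the neural network potential OrbMol v2; the potential was trained to reproduce ωB97M-V/def2-TZVPD, and geometries and energies carry a correction from a small network, which learned at that level from related steps but from none that leave copper on the end carbon. The drawing leaves some matters open. Which way does the copper hydride add? The direction of addition was fixed by the drawing and not found by the calculation, and the direction with Cu3 on C1 is not told here. Does any other part of the molecule get a turn? No other reactive group of the molecule was examined. Which spin state was used? The complex was taken as a singlet at all three points. Now the shape along the path. What happens to the hydrogen on its way across? Cu3-H3 runs from 1.57 Å in the first minimum to 1.62 Å in the transition structure, and at the transition state C1-H3 is 1.58 Å. Does C1 let go of copper on the way up? Cu3-C1 is 2.04 Å both in the first minimum and at the saddle point. What happens to the alkene itself? C1-C2 is 1.38 Å in the first minimum and 1.44 Å in the transition structure. What about the second minimum? Bond lengths at the end are left out, as too few were checked. That leaves the energies. The measure is gas-phase electronic energy, from the starting form. The step asks for a climb of 15.2 kcal/mol to the saddle point. The path was followed from one starting conformer. Counted from the start, the final form is 18.1 kcal/mol lower. The electronic energies include no zero-point energy, while a hydrogen moves in this step.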